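`c1coc(/[CH:5]=[CH:9]/[CH:3]=[CH2:7])c1.CNC(=O)[CH:4]=[CH2:8]`

The bonds of this step change in a ring of six atoms, C4, C7, C3, C9, C5 and C8, as the drawn reaction shows: `c1coc(/[CH:5]=[CH:9]/[CH:3]=[CH2:7])c1.CNC(=O)[CH:4]=[CH2:8]>>CNC(=O)[C@@H:4]1[CH2:7][CH:3]=[CH:9][C@H:5](c2ccco2)[CH2:8]1`. The step drawn here, read from left to right, is a Diels-Alder reaction. Partner A is `[CH2:7]=[CH:3]/[CH:9]=[CH:5]/c1ccco1`, which bears C3, C5, C7 and C9, and partner B is `[CH2:8]=[CH:4]C(=O)NC`, which bears C4 and C8. Two bonds form, C7-C4 and C5-C8, and the new carbocycle closes. C7-C3, C9-C5 and C4-C8 each drop to a single bond, and C3-C9 rises to a double bond. The furan ring stands on C5, one of the atoms of a new bond, and the methylcarbamoyl group stands on C4, an atom of the other. Does one new bond run ahead of the other? Which partner gives up electrons, and what does it cost to bend each partner into shape?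

The transition state has the endo shape, and its optimised structure has 2.24 Å for C7-C4 and 2.21 Å for C5-C8 at the transition state. At the other end of the path lie C7-C4 measuring 1.56 Å at the product end of the path and C5-C8 measuring 1.56 Å. How far has each bond come? The bond orders are of Wiberg's kind, in the IAO basis and the charges are IAO charges, at B3LYP-D3(BJ)/def2-SVP. C7-C4 stands at 37% of its change in bond order at the transition state, and C5-C8 stands at 39% of its change in bond order. At the transition state, C5-C8 and C7-C4 are about equally far along, and along the path C5-C8 and C7-C4 change together. The path has a single stage. This is an early transition state. As for the flow of electrons, partner A has given up 0.05 e of charge at the transition state, and partner B has taken up 0.05 e of charge at the transition state.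

How high is the barrier? Unless something else is named, barriers are counted from the separated molecules and given in free energy (low modes after Grimme, 1 M), in the gas phase, at ωB97M-V/def2-TZVP//B3LYP-D3(BJ)/def2-SVP. The calculation gives a 33.1 kcal/mol barrier in free energy (low modes after Grimme, 1 M) above the separated molecules at ωB97M-V/def2-TZVP//B3LYP-D3(BJ)/def2-SVP in the gas phase. Now the cost of bending the partners, in electronic energy. The electronic distortion energy of partner A at B3LYP-D3(BJ)/def2-SVP in the gas phase, 21.1 kcal/mol, is larger than that of partner B, 9.4 kcal/mol. The 21.1 kcal/mol of electronic energy to distort partner A, the 9.4 kcal/mol of electronic energy to distort partner B and the electronic interaction energy of -17.1 kcal/mol between them add up to the barrier of 13.4 kcal/mol in electronic energy above the separated molecules at B3LYP-D3(BJ)/def2-SVP in the gas phase. Where does the step end? The product `CNC(=O)[C@@H]1CC=C[C@H](c2ccco2)C1` stands at a reaction energy of -24.6 kcal/mol in free energy (low modes after Grimme, 1 M) between the separate, relaxed molecules of the two sides at ωB97M-V/def2-TZVP//B3LYP-D3(BJ)/def2-SVP in the gas phase.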